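In `Cl[C:7]#[N+:2][N-:1]c1ccccc1.N#CC[CH:3]=[CH2:5]>>N#CC[C@H:3]1[N:1](c2ccccc2)[N:2]=[C:7](Cl)[CH2:5]1`, two bonds have to be made, C7-C5 and N1-C3, and no bond is drawn as broken outright. As drawn, from left to right, this step is a 1,3-dipolar cycloaddition of a nitrile imine to an alkene. Read the left side atom by atom. C7 bears the chlorine and is tied to N2 by a triple bond. N2 carries a formal plus charge and is joined to N1, which carries a formal minus charge and the phenyl ring. In the second reactant, `N#CC[CH:3]=[CH2:5]`, C3 and C5 share the double bond; C5 is the methylene end, and C3 bears a hydrogen and a chain of one methylene group capped by the cyano group.

Now the right side. The new bonds tie C3, N1, N2, C7 and C5 into a ring of five atoms, with the chlorine on C7 and the phenyl ring on N1. Both formal charges are gone from the drawing. C5-C3 drops to a single bond. C7-N2 is drawn double on the right, where the left has it triple. The cyano group and the phenyl ring stand on both sides of the arrow as they are. A drawing shows the two ends and nothing of the way between them. So the path has to be questioned, atom by atom.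

The terms come next. The setting, unless another is named: electronic energy, B3LYP-D3(BJ)/def2-SVP, the gas phase, with a barrier measured from the complex of the two partners. The charges are IAO charges and the bond orders are of Wiberg's kind, in the IAO basis.

Start with the two pairs of atoms: how far apart are C7 and C5, and N1 and C3, at the opening of the stretch in which the bonds change? In the calculation, 1% into the stretch of the path in which the bonds change, the electronic energy at B3LYP-D3(BJ)/def2-SVP in the gas phase stands at 2.7 kcal/mol above the complex of the two partners; C7-C5 is 2.71 Å long (bond order 0.06), N1-C3 is 2.91 Å long (0.05).

Where does the transition state lie? The transition state comes at 30% of the stretch of the path in which the bonds change. How high is it, asked at two levels? The climb comes out as a 4.3 kcal/mol barrier at B3LYP-D3(BJ)/def2-SVP in the gas phase, in electronic energy, above the complex of the two partners. Right beside it stands a 7.6 kcal/mol barrier at ωB97M-V/def2-TZVP//B3LYP-D3(BJ)/def2-SVP in the gas phase, in electronic energy, above the complex of the two partners.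

And by the bond orders, how much of their way have C7-C5 and N1-C3 come at that saddle point? Early or late is judged here by the bond orders: on average the two forming bonds have come 18% of their way at the transition state (early under 40%, late over 60%), which makes it early; the place on the way, in per cent of the stretch, is a second measure. Along the path the bonds change in one stage.

What stands between C7 and C5, and between N1 and C3, at the middle of the stretch? 50% into the stretch of the path in which the bonds change, the electronic energy at B3LYP-D3(BJ)/def2-SVP in the gas phase stands at 0.5 kcal/mol below the complex of the two partners; C7-C5 is 2.02 Å long (bond order 0.55), N1-C3 is 2.39 Å long (0.35).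

The point at 50% of that stretch is not the path's end: its energy stands 62.3 kcal/mol above the minimum at the product end of the path. For the step, the calculation arrives at a reaction energy of -62.8 kcal/mol at B3LYP-D3(BJ)/def2-SVP in the gas phase, in electronic energy, between the minima at the two ends of the path.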